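What sits on the reacting atoms of this step, `C/[N:4]=[C:8](\C)[O:7][c:1]1ccc(OC(F)(F)F)cc1>>C[N:4]([C:8](C)=[O:7])[c:1]1ccc(OC(F)(F)F)cc1`? In the reactant, N4 carries a methyl group and is drawn with a double bond to C8. C8 carries a second methyl group and a single bond to O7. O7 links C8 to C1, a carbon of a six-membered benzene ring. That ring has one further substituent, a trifluoromethoxy group, on the carbon opposite C1. The reacting atoms form an open chain as drawn, running from C1 through O7 and C8 to N4, and the two ends of that chain share no bond in the reactant. As drawn, from left to right, this step is a Chapman rearrangement.

Which bonds change? C1-O7 breaks, so the ring parts from O7. C1-N4 forms, so the same ring carbon is joined to N4. Between these two atoms of the chain, C8-N4 drops to a single bond and O7-C8 rises to a double bond. One bond forms, one breaks, and two change their order.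

What is new in the product, `C[C:8](=[O:7])[N:4](C)[c:1]1ccc(OC(F)(F)F)cc1`? N4 now bears three single bonds, to its methyl group, to C1 and to C8. O7 is a carbonyl oxygen, bound to C8 alone, and C8 keeps its methyl group, so the new function is an amide with a tertiary nitrogen.

What stays as it was? The trifluoromethoxy group stays on the ring carbon opposite C1. Reactant and product are isomers: one molecule goes in and one comes out.

Electronic energies in the gas phase, barriers from the reactant at its lowest located minimum; both levels on geometries from B3LYP-D3(BJ)/def2-SVP. At B3LYP-D3(BJ)/def2-SVP this step's barrier is 39.7 kcal/mol, at ωB97M-V/def2-TZVP 40.0 kcal/mol: a move by +0.3 kcal/mol. Eight of ten of the 102 steps of its class computed alike show a move between -0.8 kcal/mol and +1.2 kcal/mol, with a median of +0.3 kcal/mol: this step lies inside that span. The class's median move, +0.3 kcal/mol, is small: what counts on a next step of this class computed alike is the allowance: the barrier at B3LYP-D3(BJ)/def2-SVP with the median added came within 1.1 kcal/mol of the barrier at ωB97M-V/def2-TZVP in eight of ten or more of these steps. For this step too the sum came within the allowance: 40.0 kcal/mol, 0.0 kcal/mol from its barrier at ωB97M-V/def2-TZVP.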